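`C1COC([c:13]2[c:4]([O:5][CH2:7][CH:1]=[CH2:12])[cH:2][cH:11][cH:10][cH:9]2)O1`

In the reactant a benzene ring carries two neighbouring groups: C4 bears O5, which holds the allyl chain C7, C1 and C12, and C13 bears a five-membered cyclic acetal. The reaction as drawn is `C1COC([c:13]2[c:4]([O:5][CH2:7][CH:1]=[CH2:12])[cH:2][cH:11][cH:10][cH:9]2)O1>>C1COC([C@:13]2([CH2:12][CH:1]=[CH2:7])[C:4](=[O:5])[CH:2]=[CH:11][CH:10]=[CH:9]2)O1`. As drawn, from left to right, this step is a Claisen-type [3,3]-sigmatropic rearrangement of an allyl vinyl or allyl aryl ether, sulfide or amine. C13-C12 forms and O5-C7 breaks. C4-O5 rises to a double bond, C7-C1 rises to a double bond, and C1-C12 drops to a single bond, while C2-C11 and C10-C9 gain double-bond character. The six-membered ring of the product is a cyclohexadienone, with C4 as its carbonyl carbon and C13 as a quaternary centre holding both the acetal group and the allyl chain.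

From these structures one would expect the loss of the benzene ring to be the dominant cost of the step. The forecaster reasoned that the acetal group on C13 would add to that cost as the quaternary centre forms. The path discussed here runs through a boat transition state. The forecaster thought a boat would suffer from eclipsing and from poorer alignment between C12 and C13. The forecaster reasoned that the new carbonyl and the new carbon-carbon bond would fall short of offsetting the lost carbon-oxygen bond and the lost benzene ring. It reasoned that a quaternary centre flanked by the acetal group and the allyl chain would leave the product somewhat above the reactant.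

The discussion now concerns one saddle point, whose barrier can be quoted as several numbers. Unless something else is named, barriers are counted from the reactant at its lowest located minimum and given in electronic energy, in the gas phase, at ωB97M-V/def2-TZVP//B3LYP-D3(BJ)/def2-SVP. How high does the saddle point lie? The calculation finds a barrier of 43.4 kcal/mol at ωB97M-V/def2-TZVP//B3LYP-D3(BJ)/def2-SVP in the gas phase, in electronic energy, above the reactant at its lowest located minimum. The blind forecast of 37.0 kcal/mol for the barrier in electronic energy above the reactant at its lowest located minimum at ωB97M-V/def2-TZVP//B3LYP-D3(BJ)/def2-SVP in the gas phase was 6.4 kcal/mol too low.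

Zero-point energy is the energy of vibration that a molecule retains even at absolute zero. With that term included, the count comes to a barrier of 42.0 kcal/mol at ωB97M-V/def2-TZVP//B3LYP-D3(BJ)/def2-SVP in the gas phase, in electronic energy with zero-point energy, above the reactant at its lowest located minimum. Enthalpy yields a barrier of 41.6 kcal/mol at ωB97M-V/def2-TZVP//B3LYP-D3(BJ)/def2-SVP in the gas phase, in enthalpy, above the reactant at its lowest located minimum. Free energy brings a barrier of 44.6 kcal/mol at ωB97M-V/def2-TZVP//B3LYP-D3(BJ)/def2-SVP in the gas phase, in free energy (harmonic, 1 atm), above the reactant at its lowest located minimum. The change of standard state leaves a barrier of 44.6 kcal/mol at ωB97M-V/def2-TZVP//B3LYP-D3(BJ)/def2-SVP in the gas phase, in free energy (harmonic, 1 M), above the reactant at its lowest located minimum. Treating the low modes after Grimme gives a barrier of 43.2 kcal/mol at ωB97M-V/def2-TZVP//B3LYP-D3(BJ)/def2-SVP in the gas phase, in free energy (low modes after Grimme, 1 atm), above the reactant at its lowest located minimum. The other standard state then gives a barrier of 43.2 kcal/mol at ωB97M-V/def2-TZVP//B3LYP-D3(BJ)/def2-SVP in the gas phase, in free energy (low modes after Grimme, 1 M), above the reactant at its lowest located minimum.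

From where is the barrier counted? The reactant end of the path is a minimum of its own, distinct from the lowest minimum of the reactant. The calculation has a barrier of 41.9 kcal/mol at ωB97M-V/def2-TZVP//B3LYP-D3(BJ)/def2-SVP in the gas phase, in electronic energy, above the minimum at the reactant end of the path.

Where does the step lead? The step carries a 6.5 kcal/mol reaction energy at ωB97M-V/def2-TZVP//B3LYP-D3(BJ)/def2-SVP in the gas phase, in electronic energy, between the reactant and the product, each at its lowest located minimum. The blind forecast of 6.0 kcal/mol for the reaction energy in electronic energy between the reactant and the product, each at its lowest located minimum at ωB97M-V/def2-TZVP//B3LYP-D3(BJ)/def2-SVP in the gas phase was 0.5 kcal/mol too low, which counts as a hit. The path shows a 10.1 kcal/mol reaction energy at ωB97M-V/def2-TZVP//B3LYP-D3(BJ)/def2-SVP in the gas phase, in electronic energy, between the minima at the two ends of the path. A second functional gives an 11.5 kcal/mol reaction energy at B3LYP-D3(BJ)/def2-SVP in the gas phase, in electronic energy, between the minima at the two ends of the path.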